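`c1cncc(C[S:6][O:1][CH2:4][C:2]#[CH:8])c1`

Which of the bonds C8-S6 and C4-O1 is made and which is broken in `c1cncc(C[S:6][O:1][CH2:4][C:2]#[CH:8])c1>>c1cncc(C[S@:6]([CH:8]=[C:2]=[CH2:4])=[O:1])c1`, and what stands on each side of the step?

As drawn, from left to right, this step is a [2,3]-sigmatropic rearrangement of a propargylic sulfenate to an allenyl sulfoxide.

C8-S6 is the bond that has to be made, and C4-O1 is the bond that has to be broken. On the left stands the sulfenate `[CH:8]#[C:2][CH2:4][O:1][S:6]Cc1cccnc1`. Its S6 is divalent, bonded to O1 and to a methylene group that leads to a pyridine ring, at the ring carbon meta to the nitrogen. O1 joins S6 to C4, a methylene carbon. C4 is bonded to C2, which is triple-bonded to C8, the alkyne end carrying one hydrogen. On the right stands the allenyl sulfoxide `[CH2:4]=[C:2]=[CH:8][S@:6](=[O:1])Cc1cccnc1`. S6 there has three partners, O1, C8 and the methylene group of the pyridine side chain, and it is drawn with a defined configuration. O1 is terminal, bonded to S6 alone. C8-C2 drops to a double bond, C2-C4 rises to a double bond, and O1-S6 rises to a double bond. C2 is the central carbon of the allene, C8 is its end bearing S6 and one hydrogen, and C4 is its methylene end.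

The energies are electronic, in the gas phase; by reaction energy is meant the difference between the reactant and the product, each at its lowest located minimum; one set of geometries, optimised at B3LYP-D3(BJ)/def2-SVP, serves both levels.

The reaction energy of this step is 1.3 kcal/mol at B3LYP-D3(BJ)/def2-SVP, -5.6 kcal/mol at ωB97M-V/def2-TZVP; the shift is -6.9 kcal/mol; the reaction energy's sign turns between the two levels.

For this class (89 counted steps), the median shift is -7.8 kcal/mol and eight of ten fall between -9.2 kcal/mol and -6.7 kcal/mol; this step, one of those counted, lies inside that span.

As to a further step of the class, take 7.8 kcal/mol off its reaction energy at B3LYP-D3(BJ)/def2-SVP to estimate the one at ωB97M-V/def2-TZVP, allowing 1.4 kcal/mol (how far that span reaches from its median); the margin tells how well the one level can stand in for the other in this class, not how accurate either is.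

Worked on this step, 1.3 kcal/mol less 7.8 kcal/mol makes -6.5 kcal/mol; the value computed at ωB97M-V/def2-TZVP is -5.6 kcal/mol; the two values lie 0.9 kcal/mol apart, inside the margin.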